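At the reactant end of the path stand two separate molecules. The reaction as drawn is `FC(F)(F)[C:7]#[N+:5][O-:4].C[C:2](C)=[CH:3]c1ncco1>>C[C:2]1(C)[C:7](C(F)(F)F)=[N:5][O:4][C@@H:3]1c1ncco1`.

One molecule, `FC(F)(F)[C:7]#[N+:5][O-:4]`, is a chain of C7, N5 and O4. C7 carries the trifluoromethyl group and a triple bond to N5. N5 carries a formal plus charge, and O4, joined to N5 by a single bond, carries a formal minus charge. The other molecule, `C[C:2](C)=[CH:3]c1ncco1`, has a double bond between C2 and C3. C2 carries two methyl groups. C3 carries one hydrogen and a five-membered ring with one nitrogen and one oxygen in it, joined through the ring carbon that lies between those two atoms.

As drawn, from left to right, this step is a 1,3-dipolar cycloaddition of a nitrile oxide to an alkene.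

The drawing names the two new bonds, C7-C2 and O4-C3. C7 goes to C2, the carbon with the two methyl groups, and O4 goes to C3, the carbon with the ring. C2-C3 drops to a single bond. In the product, C7 and N5 are joined by a double bond, and C2, C7, N5, O4 and C3 make up a five-membered ring. C2 keeps both methyl groups, C3 keeps its hydrogen and its ring, and C7 keeps the trifluoromethyl group.

Energies and bond orders come in from here on. Energies are given in electronic energy at B3LYP-D3(BJ)/def2-SVP in the gas phase and a barrier is counted from the complex of the two partners, unless something else is named. The bond orders are of Wiberg's kind, in the IAO basis.

The atoms to watch are C7 with C2 and O4 with C3. In the calculation, at 2% of the stretch of the path in which the bonds change, the electronic energy at B3LYP-D3(BJ)/def2-SVP in the gas phase is 10.3 kcal/mol above the complex of the two partners, with C7-C2 at 2.51 Å (bond order 0.07), O4-C3 at 2.70 Å (0.04).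

Where does the transition state lie? The transition state is reached at 27% of the stretch of the path in which the bonds change.

How high is the energy at that point? The calculation puts the climb at a barrier of 15.4 kcal/mol at B3LYP-D3(BJ)/def2-SVP in the gas phase, in electronic energy, above the complex of the two partners. Beside it stands a barrier of 19.4 kcal/mol at ωB97M-V/def2-TZVP//B3LYP-D3(BJ)/def2-SVP in the gas phase, in electronic energy, above the complex of the two partners.

How far have the two forming bonds come at that point? At the transition state the two forming bonds stand, on average, at 26% of their change in bond order; under 40% counts as early and over 60% as late, so it is early; the per cent of the stretch measures something else, the place on the way.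

Do C7-C2 and O4-C3 change together, or one after the other? Along the path C7-C2 changes before O4-C3. C7-C2 is half changed at 37% of the stretch of the path in which the bonds change, and O4-C3 is half changed at 60% of that stretch. The path has a single stage.

Where do C7-C2 and O4-C3 stand close to the end of the stretch? At 98% of the stretch of the path in which the bonds change, the electronic energy at B3LYP-D3(BJ)/def2-SVP in the gas phase is 24.9 kcal/mol below the complex of the two partners, with C7-C2 at 1.55 Å (bond order 0.95), O4-C3 at 1.64 Å (0.80). The point at 98% of that stretch is not the path's end: its energy stands 7.8 kcal/mol above the minimum at the product end of the path. The calculation gives a reaction energy of -32.7 kcal/mol at B3LYP-D3(BJ)/def2-SVP in the gas phase, in electronic energy, between the minima at the two ends of the path. With the geometries unchanged, a better level, ωB97M-V/def2-TZVP, gives this step a reaction energy of -43.7 kcal/mol.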